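I start with the drawn reactant, `[H]/[N:5]=[C:8](\C)C(C)(C)[C:6]([CH3:7])(O)[OH:4]`. C8 is the imine carbon. It carries N5 by a double bond, one methyl group, and a quaternary carbon with two methyl groups. That quaternary carbon is joined on its other side to C6. C6 bears two hydroxyl groups and the methyl carbon C7. One hydroxyl group is O4 with H4 on it.

Now the product, `C[C:8]([CH3:7])([NH2:5])C(C)(C)[C:6](=[O:4])O`. C7 has left C6 and sits on C8. H4 has left O4 and sits on N5. I write the changes down one by one. C6-C7 breaks. C7-C8 forms. O4-H4 breaks. N5-H4 forms. C6-O4 rises to a double bond, which turns the diol carbon into a carboxylic acid carbon. C8-N5 drops to a single bond, which turns the imine into an amine.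

I trace the reacting atoms round: C7, C8, N5, H4, O4, C6, and back to C7. At the saddle point the reacting atoms form a ring of six atoms. A methyl group goes one way round it and a proton goes the other way.

Before any energy I fix the convention: barriers are counted from the minimum at the reactant end of the path; unless something else is named they are given in electronic energy, in the gas phase, at B3LYP-D3(BJ)/def2-SVP. The saddle point and the minima on both sides of it were optimised there. Every other level is a single point on those geometries.

What is open? How high is the barrier for this methyl shift? What does each of the other levels give for it? What does the dispersion term do to it?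

I take the barriers as a set: the barrier in electronic energy above the minimum at the reactant end of the path in the gas phase, always with the saddle point and the minima on both sides as optimised at B3LYP-D3(BJ)/def2-SVP, comes to 53.1 kcal/mol at B3LYP-D3(BJ)/def2-SVP, 54.1 kcal/mol at B3LYP/def2-SVP and 59.7 kcal/mol at M06-2X/def2-TZVP.

Next I turn to the reaction energies, in the same order of levels. At the geometry's own level the calculation finds a reaction energy in electronic energy between the minima at the two ends of the path at B3LYP-D3(BJ)/def2-SVP in the gas phase that comes to -14.5 kcal/mol. With the dispersion term left out there is a reaction energy in electronic energy between the minima at the two ends of the path at B3LYP/def2-SVP//B3LYP-D3(BJ)/def2-SVP in the gas phase that comes to -14.0 kcal/mol. The third level yields a reaction energy in electronic energy between the minima at the two ends of the path at M06-2X/def2-TZVP//B3LYP-D3(BJ)/def2-SVP in the gas phase that comes to -14.2 kcal/mol.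

Now the shifts against the geometry's own level. On the dispersion term, at B3LYP-D3(BJ)/def2-SVP, in electronic energy, the D3(BJ) dispersion term moves the barrier, counted from the minimum at the reactant end of the path, by 1.0 kcal/mol, which counts as about the same. For the third level, in electronic energy in the gas phase, the change from B3LYP-D3(BJ)/def2-SVP to M06-2X/def2-TZVP//B3LYP-D3(BJ)/def2-SVP raises the barrier, counted from the minimum at the reactant end of the path, by 6.7 kcal/mol.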